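The substrate, `c1cc([C@@H:1]2[CH:4]=[CH:7][CH2:8][N:3]=[N:6]2)ccn1`, is a six-membered ring of four carbon atoms and two nitrogen atoms. Going round it from the substituted carbon, the sequence is C1, C4, C7, C8, N3, N6, and back to C1. C1 carries one hydrogen and a heteroaryl ring of five carbon atoms and one nitrogen atom, attached through the ring carbon opposite that nitrogen, and it is the one stereocentre of the molecule. C8 is a methylene group with no substituent. C4 and C7 each carry one hydrogen and are joined by the ring's carbon-carbon double bond. N3 and N6 are joined by a nitrogen-nitrogen double bond and carry no hydrogen. Each nitrogen is bonded to one of the two saturated ring carbons: N6 to C1, N3 to C8. The ring therefore holds two different carbon-nitrogen bonds, C1-N6 at the carbon with the heteroaryl ring and C8-N3 at the methylene group. No formal charge is drawn on any atom.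

The step as drawn is `c1cc([C@@H:1]2[CH:4]=[CH:7][CH2:8][N:3]=[N:6]2)ccn1>>c1cc(/[CH:1]=[CH:4]/[CH:7]=[CH2:8])ccn1.[N:6]#[N:3]`. One molecule gives two: dinitrogen and a diene that carries the heteroaryl ring at one end, with the double bond at that end drawn trans. C1-N6 breaks and C8-N3 breaks. C1-C4 rises to a double bond, C7-C8 rises to a double bond, C4-C7 drops to a single bond, and N3-N6 rises to a triple bond. Every pair of atoms bonded in the products is already bonded in the reactant. The heteroaryl ring stands unchanged on both sides of the arrow, and the stereocentre at C1 is gone from the product as drawn. These changes are those of a Diels-Alder addition of dinitrogen to the diene, read in reverse. How high is the barrier to this fragmentation?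

No structure was relaxed in a solvent: each number there rests on single points at the gas-phase geometries and is set against the gas phase; energies are electronic, at B3LYP-D3(BJ)/def2-SVP, the barrier counted from the minimum at the reactant end of the path; 0.5 kcal/mol or less counts as about the same. The calculation finds a barrier of 5.9 kcal/mol in the gas phase. The conductor-like model raises the barrier by 0.9 kcal/mol in acetonitrile and raises it by 0.5 kcal/mol in toluene: the second counts as about the same as in the gas phase. SMD raises the barrier by 1.5 kcal/mol in acetonitrile and raises it by 1.0 kcal/mol in toluene. Between the conductor-like model and SMD the barrier differs most for acetonitrile: by 0.6 kcal/mol, SMD's being the higher. By charge is meant the IAO charge. The labelled atoms are the ring atoms as drawn, C1, C4, C7, C8, N3 and N6: at them C1-N6 and C8-N3 break, C1-C4 and C7-C8 rise to double bonds, N3-N6 rises to a triple bond, and C4-C7 drops to a single bond. Signs aside, the labelled atoms bear about as much charge at the transition state as at the reactant end of the path: within 0.10 e. Of every 100 of the 8,461 steps computed alike whose labelled atoms bear about as much charge, signs aside, at the transition state, within 0.10 e, acetonitrile in the conductor-like model lowers the barrier in 54, leaves it about the same in 33 and raises it in 13: this step is one of the 13 with the higher barrier; in SMD acetonitrile raises this step's barrier.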